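`C/[CH:2]=[CH:7]/[CH2:1][CH2:4]/[CH:6]=[CH:8]/c1ccccc1Cl`

C2 carries a methyl group, C8 carries an ortho-chlorophenyl ring, and C1 and C4 are the two methylene carbons linking the alkenes: `C/[CH:2]=[CH:7]/[CH2:1][CH2:4]/[CH:6]=[CH:8]/c1ccccc1Cl>>C[C@H:2]([CH:7]=[CH2:1])[C@@H:8](c1ccccc1Cl)[CH:6]=[CH2:4]`. As drawn, from left to right, this step is a Cope rearrangement. C2-C8 forms and C1-C4 breaks, while C7-C1 and C4-C6 rise to double bonds and C2-C7 and C6-C8 drop to single bonds. In the drawn product C2 and C8 are neighbouring stereocentres, C2 with the methyl group and C8 with the ring, and C1 and C4 are methylene ends of vinyl groups. The reacting atoms form a ring of six atoms at the transition state, a boat.

From the structures one would expect both bond changes in the same event. The forecaster reasoned that the groups on C2 and C8 should stabilize developing allyl character and disfavor early close approach of those two carbons, so C1-C4 should change ahead of C2-C8. The transition state should be central, roughly midway along the path. For the height, the forecaster argued that the transition state would pay part of the cost of joining two substituted carbons. The forecaster reasoned that an unactivated C1-C4 bond and the boat arrangement should both push the barrier up. The forecaster thought the ring on C8 could give some relief.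

Now from the reactant end onward, with C1-C4 and C2-C8 as the bonds to watch. Conventions for later me: what follows is electronic energy at B3LYP-D3(BJ)/def2-SVP in the gas phase, with each barrier counted from the minimum at the reactant end of the path, wherever nothing else is named. Also, bond orders are Wiberg bond orders in the IAO basis.

Keep an eye on C2-C8 and C1-C4: once 24% of the stretch of the path in which the bonds change lies behind, the electronic energy at B3LYP-D3(BJ)/def2-SVP in the gas phase has come to 30.1 kcal/mol above the minimum at the reactant end of the path; C2-C8 measures 2.59 Å (bond order 0.09), C1-C4 measures 2.05 Å (0.66).

Where does the transition state lie? The transition state comes at 51% of the stretch of the path in which the bonds change. The blind forecast that the transition state would be central holds: judged by how far the bond changes have come at the transition state, 54% on average (under 40% early, over 60% late), the transition state is central; the per cent of the stretch says where it lies on the way, which is another measure.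

How high is the barrier? One answer is a barrier that comes to 46.8 kcal/mol in electronic energy above the minimum at the reactant end of the path at ωB97M-V/def2-TZVP//B3LYP-D3(BJ)/def2-SVP in the gas phase. The path's own answer is a barrier that comes to 38.0 kcal/mol in electronic energy above the minimum at the reactant end of the path at B3LYP-D3(BJ)/def2-SVP in the gas phase. The blind forecast of 44.0 kcal/mol for the barrier in electronic energy above the minimum at the reactant end of the path at B3LYP-D3(BJ)/def2-SVP in the gas phase turned out 6.0 kcal/mol too high.

Do C1-C4 and C2-C8 change together or one after the other? C1-C4 reaches half of its change at 35% of the stretch of the path in which the bonds change, and C2-C8 reaches half of its change at 62% of that stretch. On the sequence, the blind forecast that C1-C4 would change before C2-C8 along the path holds: along the path C1-C4 changes before C2-C8. The forecast that the path would run in one stage holds: along the path the bonds change in one stage.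

Then C2-C8 and C1-C4 once more: once 99% of the stretch of the path in which the bonds change lies behind, the electronic energy at B3LYP-D3(BJ)/def2-SVP in the gas phase has come to 22.5 kcal/mol above the minimum at the reactant end of the path; C2-C8 measures 1.71 Å (bond order 0.85), C1-C4 measures 2.87 Å (0.01).

The point at 99% of that stretch is not the path's end: its energy stands 15.3 kcal/mol above the minimum at the product end of the path. The calculation gives a 7.2 kcal/mol reaction energy in electronic energy between the minima at the two ends of the path at B3LYP-D3(BJ)/def2-SVP in the gas phase.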